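Start with what sits on the atoms that will react. The small partner, `[CH:9]#[N+:1][S-:5]`, is a chain of three atoms: C9 carries a single hydrogen and is triply bonded to N1, and N1 carries S5, which is drawn with the negative charge. The alkene, `C[C:2](C)=[CH:8]c1ccncc1`, has two different ends. C2 carries two methyl groups, and C8 carries one hydrogen and a pyridyl ring.

A five-membered ring closes either way. What remains open is which end of the small partner goes to which end of the alkene. On the methyl-bearing carbon at sulfur path, `[CH:9]#[N+:1][S-:5].C[C:2](C)=[CH:8]c1ccncc1>>C[C:2]1(C)[S:5][N:1]=[CH:9][C@@H:8]1c1ccncc1`, C9-C8 forms and S5-C2 forms. On the methyl-bearing carbon at carbon path, `[CH:9]#[N+:1][S-:5].C[C:2](C)=[CH:8]c1ccncc1>>C[C:2]1(C)[CH:9]=[N:1][S:5][C@H:8]1c1ccncc1`, C9-C2 forms and S5-C8 forms. In both, C2-C8 drops to a single bond and C9-N1 drops to a double bond. The two methyl groups stay on C2 and the pyridyl ring stays on C8, so the products differ in the ring neighbour that C2 gets: S5 in one, C9 in the other.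

The forecaster reasoned that the pyridyl ring would pull density out of the double bond. It reasoned that C2 would then carry the larger orbital coefficient of the alkene. The forecaster expected that the large, soft sulfur end would attack C2 with a good electronic match and that the ring would stabilize C8 during the approach. The short carbon-carbon bond would then form at C8, the alkene carbon with one substituent. The other path would have to build that short bond right at the dimethyl carbon and would suffer from mismatched polarization. The forecaster judged that the ring on C8 would get in the way of the incoming sulfur and, mistakenly, that this would temper the gap between the two paths: sulfur bonds to C8 only on that other path, so such hindrance would widen the expected gap. The forecaster expected that the methyl-bearing carbon at sulfur path would have the lower barrier.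

Unless something else is named, an energy here is an electronic energy at ωB97M-V/def2-TZVP on geometries from B3LYP-D3(BJ)/def2-SVP in the gas phase, and a barrier is counted from the separated molecules. The blind forecast that the methyl-bearing carbon at sulfur path would have the lower barrier holds: the barrier in electronic energy above the separated molecules at ωB97M-V/def2-TZVP//B3LYP-D3(BJ)/def2-SVP in the gas phase on the methyl-bearing carbon at sulfur path, 10.0 kcal/mol, is lower than that on the methyl-bearing carbon at carbon path, 12.0 kcal/mol. On the size of the gap, the blind forecast of 2.5 kcal/mol for the gap by which the methyl-bearing carbon at sulfur path would lie below the other, both barriers taken in electronic energy above the separated molecules at ωB97M-V/def2-TZVP//B3LYP-D3(BJ)/def2-SVP in the gas phase, came out 0.5 kcal/mol too large, which counts as a hit.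

Now to the two saddle points behind those barriers. Bond orders are Wiberg bond orders in the IAO basis and charges are IAO charges, at B3LYP-D3(BJ)/def2-SVP. Following the methyl-bearing carbon at sulfur path to its transition state, the optimised structure has 2.21 Å for C9-C8 and 2.84 Å for S5-C2 at the transition state of the methyl-bearing carbon at sulfur path. The methyl-bearing carbon at carbon path comes to 2.19 Å for C9-C2 and 2.93 Å for S5-C8 at the transition state of the methyl-bearing carbon at carbon path. The transition state is early in both paths.

Next, the two paths side by side. In the calculation, the barrier in electronic energy above the separated molecules at ωB97M-V/def2-TZVP//B3LYP-D3(BJ)/def2-SVP in the gas phase of the methyl-bearing carbon at sulfur path lies 2.0 kcal/mol below that of the methyl-bearing carbon at carbon path. The methyl-bearing carbon at sulfur path is favoured over the methyl-bearing carbon at carbon path, of the paths computed. The same two saddle points give a second pair of numbers: the barrier in electronic energy above the separated molecules at B3LYP-D3(BJ)/def2-SVP in the gas phase on the methyl-bearing carbon at sulfur path, 5.2 kcal/mol, is lower than that on the methyl-bearing carbon at carbon path, 6.3 kcal/mol. On the product side, the reaction energy in electronic energy between the separate, relaxed molecules of the two sides at ωB97M-V/def2-TZVP//B3LYP-D3(BJ)/def2-SVP in the gas phase on the methyl-bearing carbon at carbon path, -50.9 kcal/mol, and that on the methyl-bearing carbon at sulfur path, -51.1 kcal/mol, are about the same.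

That leaves the charges on the atoms that are making bonds. The two alkene carbons come first: the methyl-bearing carbon at sulfur path has C2 with a charge of 0.07 e at the transition state of the methyl-bearing carbon at sulfur path and C8 with a charge of -0.18 e. Its rival has C2 with a charge of 0.02 e at the transition state of the methyl-bearing carbon at carbon path and C8 with a charge of -0.14 e. At the sulfur end of the small partner, the charge on S5 at the transition state of the methyl-bearing carbon at sulfur path, -0.02 e, is more negative than that at the transition state of the methyl-bearing carbon at carbon path, 0.02 e. And the charge on S5 at the transition state: does it go along with the barrier?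

In this pair the lower barrier in electronic energy above the separated molecules at ωB97M-V/def2-TZVP//B3LYP-D3(BJ)/def2-SVP in the gas phase goes with the more negative charge on S5 at the transition state.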